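`C=C/[CH:8]=[N+:4](\C)[CH2-:5].COC[C:2]#[CH:7]`

The ring of atoms in which the bonds change has five members: C8, N4 and C5 come from `C=C/[CH:8]=[N+:4](\C)[CH2-:5]`, and C2 and C7 come from `COC[C:2]#[CH:7]`. Drawn in full, the reaction is `C=C/[CH:8]=[N+:4](\C)[CH2-:5].COC[C:2]#[CH:7]>>C=C[C@@H:8]1[N:4](C)[CH2:5][C:2](COC)=[CH:7]1`. Read it as you read any scheme, asking what joins to what. The methylene end C5 of one partner meets C2, and C8 meets C7, the end of the triple bond that carries hydrogen. Two bonds form, C8-C7 and C5-C2, and the ring closes. C8-N4 drops to a single bond, and C2-C7 drops from a triple to a double bond.

Now the one change. In this member C2 carries a methoxymethyl group, and in the second member, with `CC[C:2]#[CH:7]`, it carries an ethyl group. The two groups share the carbon on C2; beyond it, one has a methoxy end and the other a methyl end. The group stands directly on a reacting atom: C2 is one end of the new bond C5-C2. What does the swap do to the barrier? Does the new bond at the group look different at the transition state? And what of C8-C7, which starts at the neighbour of C2?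

For the energies, unless something else is named, an energy here is an electronic energy at ωB97M-V/def2-TZVP on geometries from B3LYP-D3(BJ)/def2-SVP in the gas phase, and a barrier is counted from the separated molecules. In the calculation, going from the methoxymethyl member to the ethyl member raises the barrier in electronic energy above the separated molecules at ωB97M-V/def2-TZVP//B3LYP-D3(BJ)/def2-SVP in the gas phase by 2.9 kcal/mol, from -1.5 kcal/mol to 1.4 kcal/mol.

Take the new bond on C2. Here C5-C2 at the transition state of the ethyl member, 2.39 Å, is shorter than that bond at the transition state of the methoxymethyl member, 2.43 Å. Set the other new bond, C8-C7, against it in each member: C8-C7 at the transition state of the methoxymethyl member, 2.45 Å, and C5-C2, 2.43 Å, are about the same, while C8-C7 at the transition state of the ethyl member, 2.46 Å, is longer than C5-C2, 2.39 Å.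

Lengths are one measure and bond orders another, and by bond order is meant the Wiberg bond order in the IAO basis, at B3LYP-D3(BJ)/def2-SVP. How far has each bond come? C5-C2 and C8-C7 are about equally far along at the transition state of the methoxymethyl member, and at the transition state of the ethyl member, C5-C2 and C8-C7 are about equally far along. Across the pair, the two members are about the same in the C8-C7 distance, the mean share of their change in bond order that the two forming bonds have made and the synchronicity, all at the transition state. As for the place on the path, the transition state is early in both members.

Now the end of the step, the ring `C=C[C@H]1C=C(COC)CN1C` and its ethyl counterpart `C=C[C@@H]1C=C(CC)CN1C`: the reaction energy in electronic energy between the separate, relaxed molecules of the two sides at ωB97M-V/def2-TZVP//B3LYP-D3(BJ)/def2-SVP in the gas phase for the methoxymethyl member, -84.4 kcal/mol, is lower than that for the ethyl member, -82.8 kcal/mol.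

One last look at the two barriers: the barrier in electronic energy above the separated molecules at B3LYP-D3(BJ)/def2-SVP in the gas phase for the ethyl member, -0.4 kcal/mol, is higher than that for the methoxymethyl member, -3.2 kcal/mol.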